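What exactly changes between the two sides of this step, and what should I carry over to a further step of its kind?

Take the reaction as drawn, and look at the groups on the reacting atoms: `CC(=O)Oc1cccc([C:4]#[N+:2][S-:3])c1.CO[CH:9]=[CH2:6]>>CO[C@H:9]1[S:3][N:2]=[C:4](c2cccc(OC(C)=O)c2)[CH2:6]1`. The step drawn here, read from left to right, is a 1,3-dipolar cycloaddition of a nitrile sulfide to an alkene.

The first reactant is the nitrile sulfide, with the chain of atoms C4, N2 and S3. C4 is triply bonded to N2, N2 carries a formal positive charge, and S3, at the end of the chain, carries a formal negative charge. C4 also bears a benzene ring, and that ring has an acetate ester group, joined through its oxygen, meta to the ring carbon that holds C4.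

The second reactant is methyl vinyl ether, an alkene with two different ends. C6 is a methylene end with two hydrogens. C9 carries one hydrogen and the methoxy group.

The product side holds one molecule, with a five-membered ring of S3, N2, C4, C6 and C9. Two bonds are new: C4-C6 forms between the nitrile carbon and the methylene end, and S3-C9 forms between the sulfur and the carbon with the methoxy group. No pair of bonded atoms comes apart. C6-C9 drops to a single bond, and C4-N2, drawn triple on the left, is drawn double in the ring. Both formal charges are gone from the product as drawn. C6 is now a ring methylene, and C9 is a stereocentre drawn with one configuration, bearing the methoxy group, one hydrogen, S3 and C6.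

The geometries come from B3LYP-D3(BJ)/def2-SVP and stay the same at both levels; reaction energies are differences between the separate, relaxed molecules of the two sides; the comparison is of electronic energies in the gas phase. This step's reaction energy is -43.5 kcal/mol at B3LYP-D3(BJ)/def2-SVP and -50.3 kcal/mol at ωB97M-V/def2-TZVP, a shift of -6.8 kcal/mol. Among the 792 steps counted for this class, the shift has a median of -7.6 kcal/mol, eight of ten from -9.4 kcal/mol to -6.3 kcal/mol; among those counted, this step lies inside that span. For a further step in this class, the class's rule gives its reaction energy at ωB97M-V/def2-TZVP as the one at B3LYP-D3(BJ)/def2-SVP less 7.6 kcal/mol, usually to within 1.8 kcal/mol, that span's farthest reach from its median; it is the shift's spread that the margin measures: how near either level comes to the true value is another matter. Worked on this step, -43.5 kcal/mol less 7.6 kcal/mol makes -51.1 kcal/mol; the calculation at ωB97M-V/def2-TZVP has -50.3 kcal/mol; the difference, 0.8 kcal/mol, is inside the margin.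

How often such an estimate holds was counted on some computed cases of the class; for further cases it may hold less often.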